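`C=C[C:9]#[N+:3][O-:4].C[C:1](F)=[CH2:2]>>C=C[C:9]1=[N:3][O:4][CH2:2][C@:1]1(C)F`

`Fc1ccc([C:9]#[N+:3][O-:4])cc1.C[C:1](F)=[CH2:2]>>C[C@:1]1(F)[C:9](c2ccc(F)cc2)=[N:3][O:4][CH2:2]1`

The two reactions shown share their class: either one, taken from left to right as drawn, is a 1,3-dipolar cycloaddition of a nitrile oxide to an alkene.

The vinyl member and the 4-fluorophenyl member share one left-hand molecule, the alkene `[CH2:2]=[C:1](C)F`, in which C1 carries fluorine and a methyl group and C2 is a methylene end. The other left-hand molecule is in each case a nitrile oxide built on the chain C9, N3, O4: `C=C[C:9]#[N+:3][O-:4]` in the vinyl member and `[O-:4][N+:3]#[C:9]c1ccc(F)cc1` in the 4-fluorophenyl member. As drawn, N3 bears a formal positive charge and O4 a formal negative charge. The right-hand side of each reaction is a single molecule, `C=C[C:9]1=[N:3][O:4][CH2:2][C@:1]1(C)F` in the vinyl member and `C[C@@:1]1(F)[CH2:2][O:4][N:3]=[C:9]1c1ccc(F)cc1` in the 4-fluorophenyl member, with a five-membered ring of C9, N3, O4, C2 and C1. Two bonds are new on the right-hand side: C9-C1 forms and O4-C2 forms. The triple bond C9-N3 drops to a double bond, and the double bond C1-C2 drops to a single bond. The formal charges on N3 and O4 are gone. The one group changed is the group on C9, a vinyl group in the vinyl member and a 4-fluorophenyl group in the 4-fluorophenyl member. On both sides of each reaction it is bonded directly to C9, itself an atom whose bonds change.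

The four numbers rest on the structures optimised at B3LYP-D3(BJ)/def2-SVP, on which the harmonic frequencies are computed at the same level; lower means more negative or less positive, and a lower member is named only where the two differ by more than 1.0 kcal/mol; the level B3LYP-D3(BJ)/def2-SVP and the gas phase are common to the four reaction energies; a reaction energy is, for both members, the difference between the separate, relaxed molecules of the two sides, left-hand side subtracted from right-hand side; in the free energies the temperature is 298.15 K and each molecule is an ideal gas at 1 atm; both reactions join two molecules into one; the entropy lost with the free motion of two molecules enters only the free energy, with a plus sign. The vinyl member has a reaction energy of -39.8 kcal/mol in electronic energy, the 4-fluorophenyl member one of -40.3 kcal/mol; neither is named as the lower, since 0.5 kcal/mol is too close to call. In free energy the reaction energy of the vinyl member is -22.1 kcal/mol and that of the 4-fluorophenyl member -23.8 kcal/mol, so that the 4-fluorophenyl member lies 1.7 kcal/mol lower. The difference, the 4-fluorophenyl member's reaction energy less the vinyl member's, is what a formal exchange would cost or give: the 4-fluorophenyl member's reaction forwards together with the vinyl member's backwards. The shifts from electronic energy to free energy are +17.7 kcal/mol (the vinyl member) and +16.5 kcal/mol (the 4-fluorophenyl member); the difference between the two changes by 1.2 kcal/mol, from -0.5 kcal/mol to -1.7 kcal/mol. From 961 reactions of this class 865 pairs were formed and counted: signs aside, the median is 17.2 kcal/mol for a reaction energy's shift and 0.5 kcal/mol for a difference's change, and 1.0 kcal/mol bounds the change in eight pairs out of ten; for the 624 pairs that can be ranked in electronic energy, the ranking in free energy is the same in 553, reversed in none and too close to call in 71; the pairs counted for the class include this pair. If a further pair from the class is to be judged, the difference in free energy can be put equal to the one in electronic energy, a rule that is off by 1.0 kcal/mol or less eight times out of ten; the ranking is kept in 553 of 624 ranked pairs; a difference changes by 0.5 kcal/mol in the median, a reaction energy on its own shifts by 17.2 kcal/mol: at least twice as much; whether the harmonic treatment is right in itself, these counts do not say. For this pair the rule is off by 1.2 kcal/mol, a miss outside the 1.0 kcal/mol that covers eight pairs in ten; no ranking can be given in electronic energy; in free energy the 4-fluorophenyl member is the lower.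

How often such an estimate holds was counted on some computed cases of the class; for further cases it may hold less often.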